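Start with the drawings. In the nitrone `C=CC[N+:8](=[CH2:4])[O-:1]`, N8 carries an allyl group and bears the formal plus charge, O1 bears the formal minus, and C4 is a methylene end with only two hydrogens on it. In the alkyne `[CH:3]#[C:2]C(C)C`, C2 carries the isopropyl group and C3 carries a hydrogen. One alkyne end has a substituent and the other has none, so there are two ways to join it to C4 and O1.

On the substituted carbon at carbon path, C4-C2 forms and O1-C3 forms: `C=CC[N+:8](=[CH2:4])[O-:1].CC(C)[C:2]#[CH:3]>>C=CC[N:8]1[CH2:4][C:2](C(C)C)=[CH:3][O:1]1`. On the substituted carbon at oxygen path, C4-C3 forms and O1-C2 forms: `C=CC[N+:8](=[CH2:4])[O-:1].CC(C)[C:2]#[CH:3]>>C=CC[N:8]1[CH2:4][CH:3]=[C:2](C(C)C)[O:1]1`. Either way the ring has five atoms: C4, N8 and O1 from the nitrone, C2 and C3 from the alkyne. C4-N8 drops to a single bond, and the triple bond between C2 and C3 ends up as a double bond.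

The forecaster reasoned that O1 would be the electron-rich end of the dipole and that C4 would be the electrophilic end. It reasoned that the main orbital interaction would pair the nitrone's highest occupied orbital with the alkyne's lowest unoccupied one. The forecaster expected that second orbital to have its largest coefficient on C3. The forecaster argued that this would place O1 on C2 and C4 on C3, but it had the orbital rule backwards: the largest coefficients pair up, so its premises would join O1 to C3. It reasoned that a new carbon-carbon bond at C3 would stay away from the isopropyl group on C2. Having reversed the orbital rule, the forecaster expected that the two arguments would reinforce each other. The forecaster expected that the substituted carbon at oxygen path would have the lower barrier, and it guessed a size for the gap between the two.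

Before any energy, a convention: energies are given in electronic energy at ωB97M-V/def2-TZVP//B3LYP-D3(BJ)/def2-SVP in the gas phase, unless something else is named, and a barrier is counted from the separated molecules. On the barriers themselves, the blind forecast that the substituted carbon at oxygen path would have the lower barrier holds: the barrier in electronic energy above the separated molecules at ωB97M-V/def2-TZVP//B3LYP-D3(BJ)/def2-SVP in the gas phase on the substituted carbon at carbon path, 14.6 kcal/mol, is higher than that on the substituted carbon at oxygen path, 11.4 kcal/mol. As for the gap, the barrier in electronic energy above the separated molecules at ωB97M-V/def2-TZVP//B3LYP-D3(BJ)/def2-SVP in the gas phase of the substituted carbon at carbon path lies 3.2 kcal/mol above that of the substituted carbon at oxygen path. The blind forecast of 2.5 kcal/mol for the gap by which the substituted carbon at oxygen path would lie below the other, both barriers taken in electronic energy above the separated molecules at ωB97M-V/def2-TZVP//B3LYP-D3(BJ)/def2-SVP in the gas phase, came out 0.7 kcal/mol too small, which counts as a hit. The substituted carbon at oxygen path is favoured over the substituted carbon at carbon path, of the paths computed.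

Next, the two transition states. Bond orders are Wiberg bond orders in the IAO basis and charges are IAO charges, at B3LYP-D3(BJ)/def2-SVP. The transition state is early in both paths. The two paths are about the same in the mean share of their change in bond order that the two forming bonds have made, the charge on C4 and the synchronicity, all at the transition state. That leaves O1 and the two alkyne carbons to look at. The charge on O1 at the transition state of the substituted carbon at oxygen path, -0.46 e, is more negative than that at the transition state of the substituted carbon at carbon path, -0.43 e.

On the substituted carbon at oxygen path, C3 is the alkyne carbon meeting C4, and C2 is the one meeting O1. At that transition state the calculation has C3 with a charge of -0.29 e at the transition state of the substituted carbon at oxygen path and C2 with a charge of 0.02 e. On the substituted carbon at carbon path the roles swap: C2 meets C4 and C3 meets O1. The optimised structure there has C2 with a charge of -0.08 e at the transition state of the substituted carbon at carbon path and C3 with a charge of -0.18 e.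

Now the ring products, `C=CCN1CC(C(C)C)=CO1` and `C=CCN1CC=C(C(C)C)O1`. The reaction energy in electronic energy between the separate, relaxed molecules of the two sides at ωB97M-V/def2-TZVP//B3LYP-D3(BJ)/def2-SVP in the gas phase on the substituted carbon at carbon path, -49.7 kcal/mol, is higher than that on the substituted carbon at oxygen path, -52.9 kcal/mol. A final look at the barriers: the barrier in electronic energy above the separated molecules at B3LYP-D3(BJ)/def2-SVP in the gas phase on the substituted carbon at carbon path, 9.2 kcal/mol, is higher than that on the substituted carbon at oxygen path, 6.5 kcal/mol.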